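`N#CC[N:9]=[N+:5]=[N-:8].c1cncc([C:3]#[CH:6])c1`

Student: How far does the barrier of this cycloaddition depend on the level at which it is evaluated?

Tutor: Begin with the bonds. N9-C3 forms and N8-C6 forms, and these two new bonds join the azide `N#CC[N:9]=[N+:5]=[N-:8]` to the alkyne `c1cncc([C:3]#[CH:6])c1`. N9 is the azide nitrogen that carries the cyanomethyl group, and N8 is the terminal nitrogen at the other end. C3 is the alkyne carbon that bears the pyridyl ring, and C6 is the terminal carbon with its hydrogen. In the drawn structures the triple bond C3-C6 is kept as a ring bond of the product. The product `N#CC[n:9]1[n:5][n:8][cH:6][c:3]1-c1cccnc1` is a five-membered ring built from three nitrogens and two carbons, with the cyanomethyl group on N9 next to the pyridyl group on C3.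

The saddle point and the minima on both sides were optimised at B3LYP-D3(BJ)/def2-SVP in the gas phase, and every other level is a single point on those structures. How high is the barrier at the geometry's own level, and what does each of the other levels do to it? A convention is needed before any energy: what follows is electronic energy at B3LYP-D3(BJ)/def2-SVP in the gas phase wherever nothing else is named, with each barrier counted from the separated molecules.

Take the shifts one level at a time, keeping to one family of levels before turning to the next. Going from B3LYP-D3(BJ)/def2-SVP to B3LYP/6-31G(d)//B3LYP-D3(BJ)/def2-SVP, in electronic energy in the gas phase, raises the barrier, counted from the separated molecules, by 6.2 kcal/mol. With the triple-zeta basis set, going from B3LYP-D3(BJ)/def2-SVP to B3LYP-D3(BJ)/def2-TZVP//B3LYP-D3(BJ)/def2-SVP, in electronic energy in the gas phase, raises the barrier, counted from the separated molecules, by 3.7 kcal/mol. Next, going from B3LYP-D3(BJ)/def2-SVP to M06-2X/def2-TZVP//B3LYP-D3(BJ)/def2-SVP, in electronic energy in the gas phase, raises the barrier, counted from the separated molecules, by 9.0 kcal/mol. Then come the two remaining levels: going from B3LYP-D3(BJ)/def2-SVP to ωB97X-D/def2-SVP//B3LYP-D3(BJ)/def2-SVP, in electronic energy in the gas phase, raises the barrier, counted from the separated molecules, by 4.0 kcal/mol. Finally, going from B3LYP-D3(BJ)/def2-SVP to ωB97X-D/def2-TZVP//B3LYP-D3(BJ)/def2-SVP, in electronic energy in the gas phase, raises the barrier, counted from the separated molecules, by 7.9 kcal/mol.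

Now the barriers themselves, level by level: with the saddle point and the minima on both sides kept as optimised at B3LYP-D3(BJ)/def2-SVP, the barrier in electronic energy above the separated molecules in the gas phase comes to 11.8 kcal/mol at B3LYP-D3(BJ)/def2-SVP, 18.0 kcal/mol at B3LYP/6-31G(d), 15.4 kcal/mol at B3LYP-D3(BJ)/def2-TZVP, 20.7 kcal/mol at M06-2X/def2-TZVP, 15.7 kcal/mol at ωB97X-D/def2-SVP and 19.7 kcal/mol at ωB97X-D/def2-TZVP.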